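Which bonds change in the step `C[C:9](=[NH:5])[O:3][CH2:7]/[CH:6]=[CH:4]/C1CC1>>C[C:9]([NH:5][C@@H:4](C1CC1)[CH:6]=[CH2:7])=[O:3]`, what barrier does the calculation give for it, and what margin belongs to a further step of its class?

N5-C4 has to be made and O3-C7 has to be broken. The step drawn here, read from left to right, is a [3,3]-sigmatropic rearrangement of an allylic imidate to an amide (the Overman type). The reactant `C[C:9](=[NH:5])[O:3][CH2:7]/[CH:6]=[CH:4]/C1CC1` is the imidate: C9 carries a methyl group, a double bond to N5 and a single bond to O3, and N5 bears one hydrogen. O3 is bonded to C7, a methylene carbon, and C7 is joined to C6. C6 and C4 share a double bond, drawn trans, and C4 bears a cyclopropyl group, a three-membered carbon ring. The product `[CH2:7]=[CH:6][C@@H:4]([NH:5][C:9](C)=[O:3])C1CC1` is the amide. C9-O3 rises to a double bond and N5-C9 drops to a single bond. C7-C6 rises to a double bond and C6-C4 drops to a single bond, leaving C7 as a terminal methylene carbon. In the product C4 carries the cyclopropyl group, one hydrogen, N5 and C6, and it is a stereocentre, drawn with one defined configuration.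

Every barrier is taken from the reactant at its lowest located minimum; the structures are the gas-phase ones throughout, and a solvent model is laid on them in single-point calculations; every barrier here is an electronic energy at B3LYP-D3(BJ)/def2-SVP. This step's barrier stands at 32.3 kcal/mol in the gas phase and at 31.9 kcal/mol in a conductor-like polarizable continuum model of toluene, a shift of -0.4 kcal/mol with the change of medium. Looking at all 395 counted steps of this class, the median shift of the barrier is -1.0 kcal/mol; eight of ten lie between -1.7 kcal/mol and -0.2 kcal/mol; this step belongs to those counted and lies within that span. As for a further step of this class, to get the barrier in the conductor-like model of toluene, take 1.0 kcal/mol off the one in the gas phase; the margin that goes with the estimate is 0.8 kcal/mol, the farthest that the span runs from its median; what the margin covers is the shift's spread among the counted steps, not a model's error; at 0.8 kcal/mol the margin is over half of the median's 1.0 kcal/mol: the rule says which way the barrier shifts rather than how far. This step's barrier by the rule is 32.3 kcal/mol less 1.0 kcal/mol, which is 31.3 kcal/mol; the calculation in the conductor-like model of toluene gives 31.9 kcal/mol, and that leaves 0.6 kcal/mol, inside the margin; without the 1.0 kcal/mol of the rule the gap is 0.4 kcal/mol, the smaller of the two: here the 1.0 kcal/mol takes the estimate further off.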